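`CC(=O)[N-:9]/[N+:4](C)=[N:8]/C.C[C:2](CC#N)=[CH2:6]>>CC(=O)[N:9]1[N:4](C)[N:8](C)[CH2:6][C@:2]1(C)CC#N`

`C/[N:8]=[N+:4](\C)[N-:9]C(=O)C(F)(F)F.C[C:2](CC#N)=[CH2:6]>>C[N:8]1[N:4](C)[N:9](C(=O)C(F)(F)F)[C@:2](C)(CC#N)[CH2:6]1`

One class holds both reactions shown: taken from left to right as drawn, either one is a 1,3-dipolar cycloaddition of an azimine to an alkene.

The acetyl member and the trifluoroacetyl member share the alkene on the left-hand side, whose double bond C6-C2 joins a methylene end, C6, to C2, the carbon bearing a methyl group and a cyanomethyl group. They also share the three-nitrogen chain of the azimine: N8 carries a methyl group and is drawn double-bonded to N4, which carries a methyl group and the formal positive charge, and N4 is singly bonded to N9, which carries the formal negative charge. On the right-hand side of each reaction stands one neutral molecule with a five-membered ring running N9, N4, N8, C6, C2. Two bonds form in both reactions: N8-C6 and N9-C2. N8-N4 drops to a single bond, and C6-C2 drops to a single bond; no pair of atoms loses its connection, and both formal charges are gone from the right-hand side. The one changed group is the acyl group on N9: acetyl in the acetyl member, trifluoroacetyl in the trifluoroacetyl member, with three fluorine atoms in place of the three hydrogen atoms of its methyl end. On the left-hand side, this group sits on the negatively charged end of the chain. On the right-hand side, it sits on the ring atom N9, directly on an atom of the new bond N9-C2.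

Right-hand side less left-hand side, taken between the separate, relaxed molecules of the two sides: that is either member's reaction energy; a difference of 1.0 kcal/mol or less is too close to call; above that, the lower reaction energy is the more negative or less positive one; what is compared throughout is the electronic reaction energy in the gas phase; the structures of reactants and products were optimised once, at B3LYP-D3(BJ)/def2-SVP, and both levels use them.

At B3LYP-D3(BJ)/def2-SVP, -44.9 kcal/mol is computed as the reaction energy of the acetyl member, -46.5 kcal/mol as that of the trifluoroacetyl member; the difference comes to 1.6 kcal/mol, and the lower value belongs to the trifluoroacetyl member.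

The reaction energies at ωB97M-V/def2-TZVP are -46.4 kcal/mol (the acetyl member) and -45.9 kcal/mol (the trifluoroacetyl member): too close to call, the difference being 0.5 kcal/mol.

Subtracting the acetyl member's reaction energy from the trifluoroacetyl member's gives the energy of a formal exchange: the trifluoroacetyl member's reaction forwards, the acetyl member's backwards.

Between B3LYP-D3(BJ)/def2-SVP and ωB97M-V/def2-TZVP the shifts in reaction energy are -1.5 kcal/mol for the acetyl member, +0.6 kcal/mol for the trifluoroacetyl member; the difference was -1.6 kcal/mol and becomes +0.5 kcal/mol: a change of 2.1 kcal/mol.

For 300 counted pairs from 222 reactions of the class, signs aside, the median is 1.4 kcal/mol for a reaction energy's shift and 0.8 kcal/mol for a difference's change, and 1.4 kcal/mol bounds the change in eight pairs out of ten; of 235 pairs with a lower member at B3LYP-D3(BJ)/def2-SVP, that member is still the lower at ωB97M-V/def2-TZVP in 214, the other one in none, and the call is too close in 21; this pair is one of the pairs counted for the class.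

For one more pair from the class, take the difference as it stands at B3LYP-D3(BJ)/def2-SVP and use that value at ωB97M-V/def2-TZVP: eight pairs out of ten stay within 1.4 kcal/mol; the lower member stays the lower in 214 of 235 pairs that can be ranked; one reaction energy alone shifts by 1.4 kcal/mol in the median, more than the 0.8 kcal/mol of a difference but short of double; the 1.4 kcal/mol reflects how the differences scatter, not how accurate either level is.

The rule, applied to this pair, misses by 2.1 kcal/mol, outside the 1.4 kcal/mol allowed; the ranking that can be given at B3LYP-D3(BJ)/def2-SVP, with the trifluoroacetyl member lower, is too close to call at ωB97M-V/def2-TZVP.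

How often such an estimate holds was counted on some computed cases of the class; for further cases it may hold less often.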